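In `O=C1C[CH2:2][CH2:6][NH:7]1` the reacting atoms lie on one side of a cyclic amide. C6 is a methylene carbon bonded to the nitrogen N7, which bears a hydrogen of its own and is joined on its other side to the carbonyl carbon. C2 is the neighbouring methylene, one carbon removed from the carbonyl group. H6 is one of the hydrogens on C6.

The product `O=C(C[CH3:2])[NH+:7]=[CH-:6]` is an open chain. To reach it, the bond C2-C6 breaks and C6-H6 breaks, while C2-H6 forms, so that C2 becomes the methyl end of a propanoyl group. C6 keeps one hydrogen and is drawn with a negative formal charge, and N7 with a positive one; the bond C6-N7 rises to a double bond. At the saddle point the reacting atoms C2, C6 and H6 form a ring of three atoms.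

The saddle point and the minima on both sides of it were optimised at B3LYP-D3(BJ)/def2-SVP in the gas phase; every other level enters as a single point on those geometries. How high is the climb for a hydrogen shift that opens the cyclic amide in the same step, and by how much does the number move from one level to the next? As a convention, what follows is electronic energy at B3LYP-D3(BJ)/def2-SVP in the gas phase wherever nothing else is named, with each barrier counted from the minimum at the reactant end of the path.

According to the calculations, the barrier in electronic energy above the minimum at the reactant end of the path in the gas phase, always with the saddle point and the minima on both sides as optimised at B3LYP-D3(BJ)/def2-SVP, comes to 88.3 kcal/mol at B3LYP-D3(BJ)/def2-SVP, 90.6 kcal/mol at M06-2X/def2-TZVP and 90.0 kcal/mol at ωB97M-V/def2-TZVP.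

The reaction energies can be set beside these barriers. At the geometry's own level the calculation gives a reaction energy of 63.0 kcal/mol in electronic energy between the minima at the two ends of the path at B3LYP-D3(BJ)/def2-SVP in the gas phase. The next level gives a reaction energy of 62.1 kcal/mol in electronic energy between the minima at the two ends of the path at M06-2X/def2-TZVP//B3LYP-D3(BJ)/def2-SVP in the gas phase. The third gives a reaction energy of 61.8 kcal/mol in electronic energy between the minima at the two ends of the path at ωB97M-V/def2-TZVP//B3LYP-D3(BJ)/def2-SVP in the gas phase.

There remain the shifts of the barrier against the geometry's own level, in the same order. By the calculation, in electronic energy in the gas phase, the change from B3LYP-D3(BJ)/def2-SVP to M06-2X/def2-TZVP//B3LYP-D3(BJ)/def2-SVP raises the barrier, counted from the minimum at the reactant end of the path, by 2.3 kcal/mol. Likewise, in electronic energy in the gas phase, the change from B3LYP-D3(BJ)/def2-SVP to ωB97M-V/def2-TZVP//B3LYP-D3(BJ)/def2-SVP raises the barrier, counted from the minimum at the reactant end of the path, by 1.7 kcal/mol.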